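`COC(=O)[CH:6]=[N+:9]=[N-:7].C/[CH:3]=[CH:8]/C=O`

Five atoms carry this step: C6, N9 and N7 in one molecule, C3 and C8 in the other, and at the transition state the reacting atoms form a ring of five. To fix the names, partner A is `COC(=O)[CH:6]=[N+:9]=[N-:7]`, which bears C6, N7 and N9, and partner B is `C/[CH:3]=[CH:8]/C=O`, which bears C3 and C8. The whole change is `COC(=O)[CH:6]=[N+:9]=[N-:7].C/[CH:3]=[CH:8]/C=O>>COC(=O)[C@@H:6]1[N:9]=[N:7][C@@H:8](C=O)[C@@H:3]1C`. From the drawing, C6-C3 forms and N7-C8 forms, and the alkene bond C3-C8 drops to a single bond, as does C6-N9. What sits next to these atoms? C6 bears the methyl ester group, C3 a methyl group, C8 the aldehyde group, and N7 is the terminal nitrogen with the formal negative charge.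

What has to be known about the two new bonds? Their lengths at the saddle point, to begin with. The optimised structure has lengths of 2.08 Å for C6-C3 and 2.36 Å for N7-C8 at the transition state. How far has each bond come? A word on the measure is due: by bond order is meant the Wiberg bond order in the IAO basis, by charge the IAO charge, at B3LYP-D3(BJ)/def2-SVP. On that measure, C6-C3 has made 46% of its change in bond order at the transition state, while N7-C8 has made 27% of its change in bond order. As the calculation has it, C6-C3 is further along than N7-C8 at the transition state. How even is the whole change over the five bonds? The computed answer is a synchronicity of 0.74 at the transition state. Is there a halt along the way? In the calculation, the path has a single stage.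

Where between the two ends does the saddle point lie? Here the two forming bonds have made 37% of their change in bond order on average at the transition state, and the saddle point is early.

Which molecule hands over electrons? The frontier orbitals are one place to ask: the gap from the HOMO of partner A to the LUMO of partner B at B3LYP-D3(BJ)/def2-SVP, 5.0 eV, and the gap from the HOMO of partner B to the LUMO of partner A at B3LYP-D3(BJ)/def2-SVP, 4.9 eV, are about the same. The charges at the saddle point are the other, and there partner A has given up 0.13 e of charge at the transition state.

Now the heights, and a convention is due: energies are given in electronic energy at ωB97M-V/def2-TZVP//B3LYP-D3(BJ)/def2-SVP in the gas phase, unless something else is named, and a barrier is counted from the separated molecules. How much is the climb? The calculation gives a 15.7 kcal/mol barrier in electronic energy above the separated molecules at ωB97M-V/def2-TZVP//B3LYP-D3(BJ)/def2-SVP in the gas phase. And where does the step end? The ring closure comes out with a reaction energy of -27.0 kcal/mol in electronic energy between the separate, relaxed molecules of the two sides at ωB97M-V/def2-TZVP//B3LYP-D3(BJ)/def2-SVP in the gas phase.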